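Which bonds have to be made and broken in `CC(=O)c1ccc([S@@:3](=O)[O:1][CH2:4][CH:6]=[CH2:9])cc1>>CC(=O)c1ccc([S@:3](=O)([CH2:9][CH:6]=[CH2:4])=[O:1])cc1`? C9-S3 has to be made, and C4-O1 has to be broken. The step drawn here, read from left to right, is a [2,3] rearrangement of an allyl sulfinate to an allyl sulfone.

What do you have on the left? S3 carries three partners: a benzene ring, an unlabelled oxygen joined by a double bond, and O1 joined by a single bond. On that ring, para to S3, you find an acetyl group. O1 has a single bond to C4, a methylene carbon. C4 has a single bond to C6, which bears one hydrogen, and C6 has a double bond to C9, a methylene end with two hydrogens. The chain of C4, C6 and C9 carries no other substituent.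

And on the right? S3 carries four partners: the benzene ring, the unlabelled oxygen, O1 and C9. Both oxygens stand on S3 by double bonds, and O1 has S3 as its sole partner. C9 is now a methylene carbon between S3 and C6, C6 bears one hydrogen, and C4 is the methylene end of the chain.

Which other bonds differ in the drawing, beyond the two you began with? C6-C4 rises to a double bond. C9-C6 drops to a single bond. O1-S3 rises to a double bond. And the shape at the transition state? There the reacting atoms form a ring of five atoms.

Electronic energies in the gas phase are used throughout; by reaction energy is meant the difference between the reactant and the product, each at its lowest located minimum; both levels are run on one set of geometries, from B3LYP-D3(BJ)/def2-SVP. From M06-2X/def2-TZVP to ωB97M-V/def2-TZVP this step's reaction energy goes from -11.0 kcal/mol to -13.1 kcal/mol; that is a shift of -2.1 kcal/mol. For this class (97 counted steps), the shift has a median of -2.1 kcal/mol, eight of ten from -2.4 kcal/mol to -1.8 kcal/mol; this step, one of those counted, lies inside that span. For a further step in this class, take 2.1 kcal/mol off its reaction energy at M06-2X/def2-TZVP to estimate the one at ωB97M-V/def2-TZVP, allowing 0.3 kcal/mol, as far as that span reaches from the median; the margin is on the shift between the two levels alone, not on how accurate either level is. On this step -11.0 kcal/mol less 2.1 kcal/mol gives -13.1 kcal/mol, which is the value computed at ωB97M-V/def2-TZVP to the tenth.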